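`O=[C:1]1[CH2:3][C:8](c2ncco2)=[C:4](C(F)(F)F)[CH2:9][O:5]1>>O=[C:1]=[O:5].FC(F)(F)[C:4]([C:8](c1ncco1)=[CH2:3])=[CH2:9]`

`N#CC[C:8]1=[C:4](C(F)(F)F)[CH2:9][O:5][C:1](=O)[CH2:3]1>>N#CC[C:8]([C:4](C(F)(F)F)=[CH2:9])=[CH2:3].O=[C:1]=[O:5]`

The two reactions drawn here belong to one class: read from left to right, each is a retro-hetero-Diels-Alder loss of carbon dioxide from a 3,6-dihydro-2-pyranone to a diene.

Common to the oxazol-2-yl member and the cyanomethyl member is a six-membered cyclic ester. Its ring runs from the carbonyl carbon C1 through the methylene carbon C3 to C8, on to C4 and the methylene carbon C9, and returns through the ring oxygen O5 to C1. C8 and C4 share the ring's carbon-carbon double bond, and C4 carries a trifluoromethyl group in each molecule. In each reaction, C3-C1 breaks and C9-O5 breaks, and no new bond joins atoms that were apart. As drawn, C3-C8 rises to a double bond, C4-C9 rises to a double bond, C8-C4 drops to a single bond, and O5-C1 rises to a double bond. C1 and O5, with the carbonyl oxygen on C1, make up the carbon dioxide. The four carbons C3, C8, C4 and C9 make up a diene with methylene ends at C3 and C9, and the trifluoromethyl group remains on C4.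

The group that varies stands on C8. In the oxazol-2-yl member it is an oxazole ring, joined through the carbon between its nitrogen and its oxygen. In the cyanomethyl member it is a methylene carbon bearing a cyano group. C8 is an end of neither breaking bond: it is bonded directly to C3, one end of C3-C1, and it is two bonds from C9, one end of C9-O5. The varied group remains on C8 in the diene.

At 1.0 kcal/mol or less a gap counts as too close to call; the numbers compared are electronic energies in the gas phase; the energies at both levels rest on the geometries optimised at B3LYP-D3(BJ)/def2-SVP; both members' barriers are counted from the reactant at its lowest located minimum.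

At M06-2X/def2-TZVP one finds a barrier of 48.4 kcal/mol for the oxazol-2-yl member and of 47.1 kcal/mol for the cyanomethyl member: the two lie 1.3 kcal/mol apart, and the cyanomethyl member has the lower barrier.

The oxazol-2-yl member's barrier stands at 47.2 kcal/mol and the cyanomethyl member's at 45.6 kcal/mol at ωB97M-V/def2-TZVP: the cyanomethyl member has the lower one, by 1.6 kcal/mol.

With the change of level the oxazol-2-yl member's barrier moves by -1.2 kcal/mol and the cyanomethyl member's by -1.5 kcal/mol; the cyanomethyl member's barrier less the oxazol-2-yl member's makes a gap of -1.3 kcal/mol before the change and of -1.6 kcal/mol after, a move of 0.3 kcal/mol.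

Among 387 counted pairs that 306 reactions of the class form, by size, the median move is 1.5 kcal/mol for a barrier and 0.2 kcal/mol for a gap, and eight gaps of ten move by 0.4 kcal/mol or less; counted over the 255 pairs whose gap is called at M06-2X/def2-TZVP: the same order at ωB97M-V/def2-TZVP in 243, the other order in none, too close to call in 12; this pair is one of those counted.

Should a further pair of this class come up, take the gap at M06-2X/def2-TZVP as the estimate of the gap at ωB97M-V/def2-TZVP, usually to within 0.4 kcal/mol; the barriers themselves move at least twice as far: 1.5 kcal/mol in the median against 0.2 kcal/mol; what is counted is how the change of level carries through a pair, not the error of either level.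

Worked on this pair: a move of 0.3 kcal/mol, within the 0.4 kcal/mol that eight of ten keep; the order of the two holds, with the cyanomethyl member the lower at M06-2X/def2-TZVP as at ωB97M-V/def2-TZVP.

How often such an estimate holds was counted on some computed cases of the class; for further cases it may hold less often.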